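Which atoms react in this step, and how large is its barrier? Let us begin with the step as drawn: `C[C:1]([CH3:2])=[CH:9][CH-:3][N+:8]#[C:6]c1ccc(F)cc1>>C[C:1](=[CH2:2])/[CH:9]=[CH:3]\[N:8]=[CH:6]\c1ccc(F)cc1`. C6 carries a phenyl ring with fluorine para to it and is triple-bonded to N8, which bears a formal positive charge. C3, joined to N8, bears a formal negative charge and one hydrogen of its own. C3 is also joined to C9, and C9 is double-bonded to C1. C1 carries two methyl groups, and one of them is C2, the carbon that holds H2.

The step drawn here, read from left to right, is a [1,6] shift of hydrogen from a methyl group, cis to the dipole on the far carbon of the vinyl group, to the nitrile carbon of a C-vinyl nitrile ylide, giving a 2-azatriene.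

Now take the bonds one at a time. The H2-C2 bond breaks and the H2-C6 bond forms, so H2 passes from C2 to C6. C2-C1 rises to a double bond, which leaves C2 as a methylene end. C1-C9 drops to a single bond, and C9-C3 rises to a double bond. N8 ends up double-bonded to C6, and the product carries no formal charges. On the new C9-C3 double bond, C1 and N8 are drawn cis.

No structure was relaxed in a solvent model: each such model acts on the gas-phase geometries as they are; every barrier is taken from the reactant at its lowest located minimum; barriers are told in electronic energy, at B3LYP-D3(BJ)/def2-SVP. This step's barrier is 12.6 kcal/mol in the gas phase and 13.2 kcal/mol in a conductor-like polarizable continuum model of toluene, and the shift is +0.6 kcal/mol. With 166 steps of this class counted, the median of the shifts is +0.6 kcal/mol, and +0.4 kcal/mol to +0.8 kcal/mol is the span of eight in ten; this step, itself counted, lies within that span. For a further step that belongs to this class, the barrier in the conductor-like model of toluene is estimated as the one in the gas phase plus 0.6 kcal/mol, plus or minus 0.2 kcal/mol, the span's greatest distance from the median; such a margin leaves the continuum model's own error aside. For the step at hand, 12.6 kcal/mol plus 0.6 kcal/mol gives 13.2 kcal/mol, the very value computed in the conductor-like model of toluene, to the tenth; the barrier in the gas phase, left as it is, lies 0.6 kcal/mol from the value computed in the conductor-like model of toluene.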